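Exam question: in the step `O=[C:5]=[CH:4]F.CO[C:2](OC)=[CH2:1]>>CO[C:2]1(OC)[C:5](=O)[C@@H:4](F)[CH2:1]1`, which bonds have to be made, which are gone, between which labelled atoms, and what is the reaction energy of the step? As drawn, from left to right, this step is a [2+2] cycloaddition of a ketene with an alkene to a cyclobutanone.

C4-C1 and C5-C2 have to be made: two new carbon-carbon bonds join the two molecules of the left side. One of these molecules is the ketene, a chain of oxygen, C5 and C4 with a fluorine on C4. The other is the alkene, with a methylene end at C1 and two methoxy groups on C2. The right side holds one molecule, a cyclobutanone with a four-membered carbon ring. New bond C4-C1 joins the fluorine-bearing carbon of the ketene to the methylene end of the alkene. New bond C5-C2 joins the carbonyl carbon of the ketene to the alkene carbon with the two methoxy groups. C4-C5, drawn double in the ketene, drops to a single bond. C2-C1, drawn double in the alkene, drops to a single bond. In the product the carbonyl carbon C5 has C4 on one side and C2 on the other, and C4 is a stereocentre, drawn as one configuration.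

In this class two molecules become one; the level is B3LYP-D3(BJ)/def2-SVP in the gas phase, for geometries and harmonic frequencies too; for both reaction energies the reactant side's energy is taken off the product side's: a difference between the separate, relaxed molecules of the two sides. For this step the calculation gives a reaction energy of -36.4 kcal/mol in electronic energy and of -32.7 kcal/mol with zero-point energy: its correction is +3.7 kcal/mol. Zero-point energy is what vibrations hold even at absolute zero; one molecule made from two has more vibrations than the two had together. Class aside, over 22,029 computed steps in which two molecules become one, none larger than 28 non-hydrogen atoms, the correction has a median of +4.5 kcal/mol, and four in five lie between +3.4 kcal/mol and +5.6 kcal/mol; where no class is known, add 4.5 kcal/mol to the electronic reaction energy and keep a margin of 1.1 kcal/mol. That count is mostly of cycloadditions, though, and a whole class of any kind can lie outside its margin. Narrowed to this class (85 counted steps) the median correction is +4.1 kcal/mol and four in five fall between +3.5 kcal/mol and +5.0 kcal/mol; this step's own correction lies inside that range. On a further step of the class the estimate of the reaction energy with zero-point energy is its electronic reaction energy plus 4.1 kcal/mol, give or take 0.9 kcal/mol (how far that range reaches from its median); both margins are on the correction between the two kinds of energy, neither on the level's own error. This step by the coarser rule: -31.9 kcal/mol, against -32.7 kcal/mol from the calculation, a gap of 0.8 kcal/mol, inside that rule's margin of 1.1 kcal/mol. With the class's median instead, -36.4 kcal/mol plus 4.1 kcal/mol makes -32.3 kcal/mol, 0.4 kcal/mol away from the computed -32.7 kcal/mol, inside the class's margin of 0.9 kcal/mol; the nearer estimate is the class's.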